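Which bonds must be made and broken in `C/[CH:8]=[CH:9]\C.C[C:1](=[O:10])[O:3][OH:2]>>C[C@@H:8]1[C@H:9](C)[O:2]1.C[C:1]([OH:10])=[O:3]`?

As drawn, from left to right, this step is an epoxidation of an alkene by a peracid (the Prilezhaev reaction).

C8-O2 and C9-O2 form, H2-O10 forms, and O2-H2 and O2-O3 break. O2 passes from O3 to the two alkene carbons, and H2 passes from O2 to O10. On the left stand the alkene `C/[CH:8]=[CH:9]\C`, a butene with its double bond between C8 and C9, and the peracid `C[C:1](=[O:10])[O:3][OH:2]`, peracetic acid, whose chain runs from C1 through O3 to O2 and H2, with O10 doubly bonded to C1. Each of C8 and C9 carries one methyl group and one hydrogen, and the two methyl groups stand cis across the double bond. On the right stand the epoxide `C[C@@H:9]1[O:2][C@@H:8]1C`, a three-membered ring of two carbons and one oxygen, and acetic acid `C[C:1](=[O:3])[OH:10]`. C8-C9 drops to a single bond. C1-O10 drops to a single bond, and O3-C1 rises to a double bond.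

Reaction energies are differences between the separate, relaxed molecules of the two sides; the geometries come from B3LYP-D3(BJ)/def2-SVP and stay the same at both levels; the comparison is of electronic energies in the gas phase. This step's reaction energy reads -55.3 kcal/mol at M06-2X/def2-TZVP and -52.1 kcal/mol at ωB97M-V/def2-TZVP; the shift is +3.2 kcal/mol. In this class, with 503 steps counted, the shift has a median of +3.1 kcal/mol, eight of ten from +2.5 kcal/mol to +3.8 kcal/mol; this step is among those counted and lies inside that span. For a further step of this class, its reaction energy at M06-2X/def2-TZVP plus 3.1 kcal/mol stands for the one at ωB97M-V/def2-TZVP, allowing 0.7 kcal/mol, as far as that span reaches from the median; that margin is on the change of level alone. Applied to this step, the rule turns -55.3 kcal/mol into -52.2 kcal/mol (plus 3.1 kcal/mol); at ωB97M-V/def2-TZVP the calculation gives -52.1 kcal/mol; the two values lie 0.1 kcal/mol apart, inside the margin.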